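On seeing `c1(O)nc2ccc(cc2c(c1)C(O)O)Oc1c[c:12]2[c:11](C(O)O)[cH:13][c:3]([n:4][c:6]2cc1)[O:8][C:9](C)([CH:10]=[CH2:2])C>>c1cc2nc(O)cc(C(O)O)c2cc1Oc1cc[c:6]2[c:12](c1)=[C:11]([C@H:13]([CH2:2][CH:10]=[C:9](C)C)[C:3](=[O:8])[N:4]=2)C(O)O`, the forecaster thought of the tertiary allylic carbon C9 and judged its bond to oxygen weak. The reaction is the Claisen rearrangement of an allyl aryl ether. In the reactant, O8 joins C9 to the ring carbon C3, and C9 bears two methyl groups and the vinyl group that ends in C2. C3 has the ring nitrogen N4 on one side and the ring CH carbon C13 on the other. Between the two drawings, C2-C13 forms and C9-O8 breaks. In the product, C13 carries the new chain and one hydrogen, C3 is a carbonyl carbon, C2-C10 has become a single bond, and C9 and C10 share a double bond.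

The forecaster reasoned that the departing fragment could hold considerable positive charge. It argued that the quinoline oxygen would also be a good leaving partner. Both effects should lower the barrier below that of a plain allyl aryl ether, and both should loosen the transition state. The forecaster also judged that both rings of the quinoline would lose their benzene-like character in the product, and it expected that cost to push the barrier back up. The forecaster concluded that the barrier should lie a little below the value for the plain ether. The breaking bond was expected to be strongly stretched at the saddle point because of the stabilised tertiary centre. The forecaster expected the forming bond to be similarly long, in a loose arrangement.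

Energies and geometries stem from OrbMol v2, which is a neural network potential. The scale is gas-phase electronic energy, from the minimum at the start of the path. In the calculation the step costs a barrier of 43.8 kcal/mol. The blind forecast of 31.0 kcal/mol for the barrier came out 12.8 kcal/mol too low. The path started from one initial conformer.

The structure of the saddle point comes next, bond by bond. GFN2-xTB gave the bond orders, of Wiberg's kind. The allyl unit at the saddle point shows a bond order of 1.46 for C10-C9 at the saddle point beside a bond order of 1.42 for C2-C10. Around C3, the same structure has a bond order of 1.51 for O8-C3 and a bond order of 1.24 for C3-N4. Within the quinoline ring system, the computed structure has a bond order of 1.32 for C13-C11, a bond order of 1.39 for C11-C12 and a bond order of 1.44 for C6-N4.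

The bond to oxygen that breaks carries a bond order of 0.17 for C9-O8. For its length, the reactant has a C9-O8 distance of 1.46 Å at the path's start, and the saddle point has C9-O8 measuring 2.27 Å in the transition structure. The forecast of 2.40 Å for C9-O8 proved 0.13 Å too long.

The new carbon-carbon bond carries a bond order of 0.38 for C2-C13. For its length, the product has C2-C13 of length 1.57 Å at the end of the path, and the saddle point has C2-C13 at 2.10 Å in the transition state. The forecast of 2.40 Å for C2-C13 was 0.30 Å too long. The potential aims to copy ωB97M-V with def2-TZVPD. The energy of the saddle point was lowered by three tenths of a kcal/mol, to match DFT on like steps.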